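`[H]/N=[C:8](N)/[C:3](=N\[H])[C:7](/N)=[N:4]/C`

A ring of four reacting atoms, C3, C7, N4 and C8, carries the bond changes at the saddle point of this step: `[H]/N=[C:8](N)/[C:3](=N\[H])[C:7](/N)=[N:4]/C>>[H]/N=[C:8](\N)[N:4](C)[C:7](N)=[C:3]=N`. In this step a carbon-nitrogen bond forms, a carbon-carbon bond breaks, a carbon-carbon single bond becomes a double bond and a carbon-nitrogen double bond becomes a single bond; the steps of its class, steps that start from one molecule, taken from a public data set and computed anew, all share this pattern of bonds between the same elements. The sorting looks at the changing bonds and at which of them share an atom, at nothing beyond in the molecule; the members hold up to 10 non-hydrogen atoms.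

The reactant is an open chain of three carbons, with C3 in the middle and C7 and C8 at its ends. C3 bears an imine group with a hydrogen on its nitrogen. C8 bears an amino group and a second imine group of that kind. C7 bears an amino group and is double-bonded to N4, the imine nitrogen that carries the methyl group. C8 and N4 stand apart in the reactant, joined only through C3 and C7. In the step, C8-N4 forms and C3-C8 breaks, leaving C8 bound to N4 in place of C3. C7-C3 rises to a double bond and C7-N4 drops to a single bond. The chain of the product runs C8, N4, C7, C3, with N4 at its centre bearing three carbons: C7, C8 and the methyl carbon. C3 now stands at the centre of a cumulated unit, with one double bond to C7 and one to its imine nitrogen.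

The two barriers are taken from the minimum at the reactant end of the path; one level serves throughout, B3LYP-D3(BJ)/def2-SVP in the gas phase, for geometries and harmonic frequencies too; in this class one molecule passes through the saddle point. The energy that vibrations keep at absolute zero, the zero-point energy, differs between starting point and saddle point: that difference is added to the electronic barrier. With zero-point energy the barrier of this step reads 67.4 kcal/mol, in electronic energy 69.5 kcal/mol: they differ by the correction, -2.1 kcal/mol. -2.1 kcal/mol is the median correction over 281 of the class's steps, and -3.2 kcal/mol to -1.4 kcal/mol holds four in five of them; the step told here lies inside that range. With 2.1 kcal/mol taken off, the electronic barrier met the barrier with zero-point energy within 1.1 kcal/mol in at least four of five counted steps; the same serves for a further step of the class. Applied here the rule yields 67.4 kcal/mol, the calculation 67.4 kcal/mol; that leaves 0.0 kcal/mol, which is inside the margin.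

How often such an estimate holds was counted on some computed cases of the class; for further cases it may hold less often.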